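An ethyl ester at one end of a short chain and an acyl azide at the other: that is the molecule on the left of `CCOC(=O)C[CH2:4][C:2](=O)[N:1]=[N+:5]=[N-:3]>>CCOC(=O)C[CH2:4][N:1]=[C:2]=O.[N:5]#[N:3]`. As drawn, from left to right, this step is a Curtius rearrangement.

The reactant `CCOC(=O)C[CH2:4][C:2](=O)[N:1]=[N+:5]=[N-:3]` has two methylene carbons between its two carbonyl groups. C4 is the methylene next to the acyl carbon C2, and the other methylene links C4 to the ester carbonyl. C2 bears a doubly bonded oxygen, C4 and N1. C4 bears two hydrogens. N1 is the inner end of the azide chain N1, N5, N3, and it carries no hydrogen; its one substituent is C2. As drawn, N1 is doubly bonded to N5, which has the formal positive charge, and N5 is doubly bonded to N3, which has the formal negative charge. Neither side of the reaction has a ring, and no bond of the ester group is on the list of changes.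

One bond forms, two break, and two change their order. The N1-N5 bond breaks and the N5-N3 bond rises to a triple bond, which releases N5 and N3 as the neutral molecule `N#N`. The C4-C2 bond breaks and the new C4-N1 bond forms, placing the chain on nitrogen where it stood on carbon. The C2-N1 bond rises to a double bond. The organic product `CCOC(=O)C[CH2:4][N:1]=[C:2]=O` is an isocyanate: N1 now bears C4 and a double bond to C2, and C2 bears double bonds to N1 and to oxygen, with no formal charges left on the azide atoms.

Gas phase, electronic energies, barriers from the reactant at its lowest located minimum; the geometries come from B3LYP-D3(BJ)/def2-SVP. At M06-2X/def2-TZVP this step's barrier is 33.5 kcal/mol, at ωB97M-V/def2-TZVP 29.4 kcal/mol: a move by -4.1 kcal/mol. That move has a median of -3.8 kcal/mol in its class (203 steps computed alike) and runs from -4.3 kcal/mol to -3.4 kcal/mol in eight of ten: this step lies inside that span. A next step of this class computed alike: its barrier at M06-2X/def2-TZVP plus the class's median, give or take 0.5 kcal/mol, is what to expect at ωB97M-V/def2-TZVP: it held in eight of ten or more of these steps. For this step the sum is 29.7 kcal/mol and the barrier at ωB97M-V/def2-TZVP 29.4 kcal/mol: 0.3 kcal/mol apart, within the allowance.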